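`C[C:5](C)=[CH:7]CC#N.C[C:3](=[O:2])[O:10][OH:8]>>C[C:5]1(C)[C@@H:7](CC#N)[O:8]1.C[C:3]([OH:2])=[O:10]`

`C[C:5](C)=[CH:7]C1CC1.C[C:3](=[O:2])[O:10][OH:8]>>C[C:5]1(C)[C@@H:7](C2CC2)[O:8]1.C[C:3]([OH:2])=[O:10]`

Read from left to right, both reactions drawn here are of one class: each is an epoxidation of an alkene by a peracid (the Prilezhaev reaction).

The single change between the two structures is the group on C7: a cyanomethyl group in the cyanomethyl member, a cyclopropyl group in the cyclopropyl member. The cyanomethyl group is a methylene carbon that carries a cyano group, and the cyclopropyl group is a ring of three carbon atoms. In both members the alkene has C5 double-bonded to C7; C5 carries two methyl groups, and C7 carries one hydrogen and the varied group. The second reactant in both is peracetic acid: C3 bears a methyl group, a double bond to O2 and a single bond to O10, and the chain runs on from O10 to O8 and H8. O8 passes to the alkene, where the bonds C5-O8 and C7-O8 form. The O8-O10 and O8-H8 bonds break, and H8-O2 forms. C5-C7 drops to a single bond, C3-O2 drops to a single bond, and O10-C3 rises to a double bond. The varied group sits directly on C7, an atom that gains a bond to O8. The products are an epoxide, whose ring holds C5, C7 and O8 and which keeps the varied group on C7, and acetic acid, with the former H8 on O2.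

The zero of both barriers is the separated molecules; all barriers here are electronic energies in the gas phase; which barrier is the lower is said only for gaps over 1.0 kcal/mol; no structure is optimised anew for either level: the geometries are those of B3LYP-D3(BJ)/def2-SVP. The cyanomethyl member comes to a barrier of 9.2 kcal/mol at B3LYP-D3(BJ)/def2-SVP, the cyclopropyl member to one of 7.7 kcal/mol: the cyclopropyl member has the lower barrier, by 1.5 kcal/mol. At B3LYP-D3(BJ)/def2-TZVP, the cyanomethyl member has a barrier of 10.9 kcal/mol and the cyclopropyl member one of 8.8 kcal/mol: the two lie 2.1 kcal/mol apart, and the cyclopropyl member has the lower barrier. The barriers move by +1.7 kcal/mol for the cyanomethyl member and by +1.1 kcal/mol for the cyclopropyl member between B3LYP-D3(BJ)/def2-SVP and B3LYP-D3(BJ)/def2-TZVP: the gap (the cyclopropyl member's barrier less the cyanomethyl member's) goes from -1.5 kcal/mol to -2.1 kcal/mol and so moves by 0.6 kcal/mol. For the 551 pairs counted in this class, which 404 reactions make up, 1.8 kcal/mol is the median size of a barrier's move and 0.5 kcal/mol that of a gap's; eight of ten gaps move by 1.0 kcal/mol or less; of the 390 pairs whose gap is called at B3LYP-D3(BJ)/def2-SVP, the order at B3LYP-D3(BJ)/def2-TZVP is the same in 355, the reverse in none and too close to call in 35; this pair is one of those counted. Where a further pair of the class comes in, carry the gap over from B3LYP-D3(BJ)/def2-SVP to B3LYP-D3(BJ)/def2-TZVP unchanged and allow 1.0 kcal/mol, which covers eight cases of ten; a barrier by itself moves by 1.8 kcal/mol in the median, at least twice as far as a gap (0.5 kcal/mol); the 1.0 kcal/mol comes from the spread of the gaps' moves and says nothing of the error of either level. Here the gap moves by 0.6 kcal/mol, which is within the allowance of 1.0 kcal/mol; the cyclopropyl member has the lower barrier at B3LYP-D3(BJ)/def2-SVP and at B3LYP-D3(BJ)/def2-TZVP alike: the order holds.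

How often such an estimate holds was counted on some computed cases of the class; for further cases it may hold less often.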